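`C=C[C:9]#[N+:4][O-:3].C[C:1](C)=[N:2]C(F)(F)F`

Five atoms make up the ring in which the bonds change: C9, N4 and O3 of the one molecule, C1 and N2 of the other, here for the vinyl member: `C=C[C:9]#[N+:4][O-:3].C[C:1](C)=[N:2]C(F)(F)F>>C=C[C:9]1=[N:4][O:3][C:1](C)(C)[N:2]1C(F)(F)F`. The hydrogen member runs through the same ring, with `[CH:9]#[N+:4][O-:3]` in place of `C=C[C:9]#[N+:4][O-:3]`, and both members share the partner `C[C:1](C)=[N:2]C(F)(F)F`. In the drawing, C9 joins N2 and O3 joins C1, and a ring closes. C9-N2 forms, O3-C1 forms, N2-C1 drops to a single bond and the triple bond C9-N4 becomes a double bond. N2 carries the trifluoromethyl group and C1 carries two methyl groups, in both members alike. The one change stands on C9: a vinyl group in one member, a hydrogen atom in the other. The group sits directly on a reacting atom that gains a bond. Opposite C9 in the ring lies O3-C1, the other new bond. What does the change do to the barrier? What does it do at the transition state, at C9 and at O3-C1? Where does the step end?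

The barrier comes next. What follows is electronic energy at ωB97M-V/def2-TZVP on geometries from B3LYP-D3(BJ)/def2-SVP in the gas phase, with each barrier counted from the separated molecules, wherever nothing else is named. Going from the hydrogen member to the vinyl member lowers the barrier in electronic energy above the separated molecules at ωB97M-V/def2-TZVP//B3LYP-D3(BJ)/def2-SVP in the gas phase by 2.2 kcal/mol, from 12.8 kcal/mol to 10.6 kcal/mol.

The transition states are next. The bond orders are of Wiberg's kind, in the IAO basis and the charges are IAO charges, at B3LYP-D3(BJ)/def2-SVP. Along the path, the transition state is early in both members. The bond that starts at the changed atom is C9-N2, and its carbon end is the place to look. At that atom, the charge on C9 at the transition state of the vinyl member, 0.11 e, is more positive than that at the transition state of the hydrogen member, -0.07 e. O3-C1 stands at the other side of the ring. How evenly do the two new bonds change? The synchronicity at the transition state of the vinyl member, 0.90, is larger than that at the transition state of the hydrogen member, 0.84. For the other quantities at the transition state, the two members are about the same in the mean share of their change in bond order that the two forming bonds have made, the charge on O3, the charge on N2 and the charge on C1, all at the transition state.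

The step ends in the ring `C=CC1=NOC(C)(C)N1C(F)(F)F` for the vinyl member and `CC1(C)ON=CN1C(F)(F)F` for the hydrogen member. Between these ends, the reaction energy in electronic energy between the separate, relaxed molecules of the two sides at ωB97M-V/def2-TZVP//B3LYP-D3(BJ)/def2-SVP in the gas phase for the vinyl member, -42.3 kcal/mol, is higher than that for the hydrogen member, -43.8 kcal/mol. Turning to the level used for the geometries, the barrier in electronic energy above the separated molecules at B3LYP-D3(BJ)/def2-SVP in the gas phase for the hydrogen member, 8.8 kcal/mol, is higher than that for the vinyl member, 6.3 kcal/mol.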